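I begin where the forecaster began. The forecaster pictured a group sliding from one end of a short chain to the other. I check that against the drawing before I go on. The reactant is `C=C(C)C(=O)C=C=N`, with labels `C=[C:3](C)[C:2](=[O:6])[CH:5]=[C:1]=[NH:9]`. C3 is the substituted carbon of the isopropenyl group. It is bonded to C2. C2 carries O6 and is bonded to C5. C5 is bonded to C1, and C1 carries N9. In the product, `[H]/[N:9]=[C:1](\[CH:5]=[C:2]=[O:6])[C:3](=C)C`, C3 is bonded to C1. So one bond forms, C3-C1. One bond breaks, C2-C3. C5 stays bonded to both of its neighbours. That much is plain reading, and I commit to it.

Now the forecaster's reasoning toward its guesses. The forecaster pictured C3 bridging C2 and C1 in a small ring with C5. It reasoned that a migrating group with a lone pair would have an easy passage. It thought that the isopropenyl group has only a pi bond to offer and that this pi bond would help the shift little. The forecaster argued that the two chain ends should pull on the migrating carbon, and that a trigonal carbon should tolerate being partly bonded to both. It expected the barrier to lie somewhat under that of a plain alkyl shift. The forecaster judged the two chain ends to be alike in character and the two minima to be close in stability. It expected a transition state midway between the two ends of the path. It expected both changing bonds to be stretched there, with the breaking bond the longer of the two.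

Now I turn to the calculation. I take the geometry of the saddle point before anything else. The reacting atoms C3, C2, C5 and C1 form a ring of four atoms there. I start with the bond that forms. The optimised saddle point has C3-C1 at 1.82 Å at the transition state, against C3-C1 at 1.50 Å at the product end of the path. On that distance, the blind forecast of 1.93 Å for C3-C1 at the transition state is 0.11 Å longer than the calculated value and counts as a hit.

Next the bond that breaks. It starts as C2-C3 at 1.51 Å at the reactant end of the path, and the saddle point shows C2-C3 at 1.71 Å at the transition state. The forecast of 1.98 Å for C2-C3 is 0.27 Å longer than the calculated value.

I set the two distances side by side: C2-C3 at the transition state, 1.71 Å, is shorter than C3-C1, 1.82 Å. So the forecaster's guess that the breaking bond would be the longer of the two does not hold.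

Lengths are one measure. How far has each bond come in bond order? One convention is needed for that: bond orders are Wiberg bond orders in the IAO basis and charges are IAO charges, at B3LYP-D3(BJ)/def2-SVP. For the new bond, C3-C1 stands at 52% of its change in bond order at the transition state. For the old one, C2-C3 stands at 35% of its change in bond order. The mean is the next thing to ask for, and on average the two forming and breaking bonds stand at 43% of their change in bond order. The chain itself has shifted too, and I find C2-C5 with a bond order of 1.30 and C5-C1 with a bond order of 1.30. Where does that put the saddle point along the path? Here the blind forecast that the transition state would be central holds: the saddle point is central.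

What is left is the height. I fix the convention once: energies are given in electronic energy at M06-2X/def2-TZVP//B3LYP-D3(BJ)/def2-SVP in the gas phase, unless something else is named, and a barrier is counted from the minimum at the reactant end of the path. The two minima are linked by a reaction energy in electronic energy between the minima at the two ends of the path at M06-2X/def2-TZVP//B3LYP-D3(BJ)/def2-SVP in the gas phase that comes to -3.5 kcal/mol. The climb to the four-atom ring comes out as a barrier of 51.1 kcal/mol in electronic energy above the minimum at the reactant end of the path at M06-2X/def2-TZVP//B3LYP-D3(BJ)/def2-SVP in the gas phase. As for the height, the blind forecast of 31.0 kcal/mol for the barrier in electronic energy above the minimum at the reactant end of the path at M06-2X/def2-TZVP//B3LYP-D3(BJ)/def2-SVP in the gas phase lies 20.1 kcal/mol under the calculated value.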